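Two bonds have to break in `C[n:9]1[n:7][c:6](-c2cccc(F)c2)[o:1][c:3]1=O>>C[N-:9][N+:7]#[C:6]c1cccc(F)c1.O=[C:3]=[O:1]`: C6-O1 and N9-C3.

As drawn, from left to right, this step is a loss of carbon dioxide from a 1,3,4-oxadiazol-2(3H)-one to a nitrile imine.

The starting molecule is a ring of five atoms, running O1, C3, N9, N7, C6 and back to O1. C3 sits between O1 and N9 and carries an exocyclic carbonyl oxygen. N9 carries a methyl group. C6 carries a phenyl ring with a fluorine meta to the point of attachment. Breaking C6-O1 and N9-C3 cuts the ring in two places and gives two separate molecules. One is carbon dioxide, built from C3, O1 and the carbonyl oxygen, and C3-O1 is drawn there as a double bond. The other is an open chain running from the methyl group through N9 and N7 to C6 and the fluorophenyl ring. In that chain C6-N7 is drawn as a triple bond, N7 bears a formal positive charge and N9 bears a formal negative charge.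

The structures are the gas-phase ones throughout, and a solvent model is laid on them in single-point calculations; every barrier is taken from the reactant at its lowest located minimum; the level is B3LYP-D3(BJ)/def2-SVP throughout, and the kind of energy is electronic.

For this step the calculation gives a barrier of 52.0 kcal/mol in a conductor-like polarizable continuum model of acetonitrile and of 52.7 kcal/mol in the SMD (solvation model based on density) continuum model of acetonitrile, and the shift is +0.7 kcal/mol.

Looking at all 111 counted steps of this class, the median of the shifts is +0.5 kcal/mol, and +0.2 kcal/mol to +0.8 kcal/mol is the span of eight in ten; this step is one of the counted; it lies within that span.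

For a further step that belongs to this class, the estimate of the barrier in the SMD model of acetonitrile is the value in the conductor-like model of acetonitrile plus 0.5 kcal/mol, in most cases within 0.3 kcal/mol (so far does the span reach from its median); the margin takes up the spread of the shift: how near a continuum model comes to a real solvent is another matter; more than half of the median shift is margin here (0.3 kcal/mol of 0.5 kcal/mol): the direction carries to a further step, the size much less so.

With this step's own numbers the rule reads 52.0 kcal/mol plus 0.5 kcal/mol, or 52.5 kcal/mol; the barrier computed in the SMD model of acetonitrile is 52.7 kcal/mol; the gap, 0.2 kcal/mol, lies inside the margin; had nothing been added, 0.7 kcal/mol would lie between the two.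

How often such an estimate holds was counted on some computed cases of the class; for further cases it may hold less often.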